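`[BH3-:1][NH3+:9].C/[N:3]=[CH:5]/c1ccc(Cl)cc1>>[BH2:1][NH2:9].C[NH:3][CH2:5]c1ccc(Cl)cc1`

`[BH3-:1][NH3+:9].C/[CH:5]=[N:3]/C>>[BH2:1][NH2:9].C[CH2:5][NH:3]C`

Each of the two reactions drawn here, read from left to right, is a transfer of two hydrogens from an amine borane to an imine.

One change separates the two drawings: the group on C5 is a 4-chlorophenyl ring in the 4-chlorophenyl member and a methyl group in the methyl member. Now the parts. The amine borane is identical in both, with B1 and N9 joined by a single bond, a formal minus on B1, a formal plus on N9, and three hydrogens on each of these atoms, among them H1 on B1 and H9 on N9. The imine has the double bond C5-N3; N3 carries a methyl group in both members, and C5 carries one hydrogen beside the varied group. In the 4-chlorophenyl member, chlorine stands para to C5 on the ring. Both reactions make the same bond changes: H9-N3 and H1-C5 form, H9-N9 and B1-H1 break, and C5-N3 drops to a single bond. The varied group stands directly on C5, an atom where a new bond forms. Products: in both members, an uncharged boron-nitrogen molecule with two hydrogens each on B1 and N9, plus a secondary amine in which N3 carries the former H9, its methyl group and C5, while C5 carries the former H1, its original hydrogen and the varied group.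

The barriers are told in electronic energy, in the gas phase; the zero of both barriers is the separated molecules; the geometries come from B3LYP-D3(BJ)/def2-SVP for both levels; at 1.0 kcal/mol or less a gap counts as too close to call.

The 4-chlorophenyl member comes to a barrier of 12.7 kcal/mol at M06-2X/def2-TZVP, the methyl member to one of 10.8 kcal/mol; between the two lies a gap of 1.9 kcal/mol, the methyl member being the lower.

At ωB97M-V/def2-TZVP one finds a barrier of 14.1 kcal/mol for the 4-chlorophenyl member and of 12.7 kcal/mol for the methyl member: the methyl member has the lower one, by 1.4 kcal/mol.

The barriers move by +1.4 kcal/mol for the 4-chlorophenyl member and by +1.9 kcal/mol for the methyl member between M06-2X/def2-TZVP and ωB97M-V/def2-TZVP; the gap between the two, counted as the methyl member's barrier less the 4-chlorophenyl member's, changes from -1.9 kcal/mol to -1.4 kcal/mol, by 0.5 kcal/mol.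

For the 148 pairs counted in this class, which 122 reactions make up, barriers move by 1.8 kcal/mol in the median, gaps by 0.3 kcal/mol, each taken without its sign; in eight of ten pairs the gap moves by 0.6 kcal/mol at most; 90 of the pairs have a gap that is called at M06-2X/def2-TZVP: at ωB97M-V/def2-TZVP the order is kept in 80 of these, turned round in none and too close to call in 10; this pair is among those counted.

As for a further pair of this class, carry the gap over from M06-2X/def2-TZVP to ωB97M-V/def2-TZVP unchanged and allow 0.6 kcal/mol, which covers eight cases of ten; against a gap's 0.3 kcal/mol, a barrier's own median move is 1.8 kcal/mol: twice as much or more; what is counted is how the change of level carries through a pair, not the error of either level.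

Worked on this pair: a move of 0.5 kcal/mol, within the 0.6 kcal/mol that eight of ten keep; and the order stands: the lower barrier is the methyl member's at M06-2X/def2-TZVP and at ωB97M-V/def2-TZVP.

How often such an estimate holds was counted on some computed cases of the class; for further cases it may hold less often.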